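The ring of atoms in which the bonds change can be read off the reaction as drawn, `[N-:8]=[N+:4]=[O:1].C[C:2](Oc1ccccc1)=[CH2:5]>>C[C@:2]1(Oc2ccccc2)[N:8]=[N:4][O:1][CH2:5]1`: it has five members, O1, N4 and N8 from one molecule, C2 and C5 from the other. The three-atom component is nitrous oxide, a chain with N4 at its centre; N4 carries the formal positive charge, the terminal N8 carries the formal negative charge, and O1 at the opposite end is doubly bonded to N4. The other molecule is an alkene whose doubly bonded carbons are C2 and C5. C2 carries a methyl group and a phenoxy group, attached through its oxygen, while C5 is a methylene end. Two bonds form: O1-C5 joins the oxygen of nitrous oxide to the methylene end, and N8-C2 joins the terminal nitrogen to the substituted carbon. In the same step O1-N4 drops to a single bond, and C5-C2 drops to a single bond. The product has a new ring of five atoms and carries no formal charges. In it C2 bears N8 beside its methyl and phenoxy groups, and C5, now a ring methylene, bears O1.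

33 reactions that we have computed ourselves make up a card (a summary in numbers, counted over reactions of one class) of this reaction's class: each is, as drawn, a 1,3-dipolar cycloaddition of nitrous oxide to an alkene; they all pair nitrous oxide with N-allylmaleimide, or a monosubstituted or 1,1-disubstituted alkene; where a reaction has more than one path, the card counts the one that bonds the substituted carbon of the alkene to the nitrogen end of the dipole. Electronic energies throughout, at ωB97M-V/def2-TZVP//B3LYP-D3(BJ)/def2-SVP in the gas phase; barriers are measured from the separated molecules. On the card the middle eight tenths of the barriers run from 27.2 kcal/mol to 31.8 kcal/mol, around a median of 28.8 kcal/mol. Tried on its own members, each left out in turn, the median of the others misses the calculated barrier by 1.6 kcal/mol on the mean; 73% of these estimates lie within two kcal/mol. The estimate for this reaction is 28.8 kcal/mol: the median of the members beside it. Computed, this reaction's barrier comes to 33.9 kcal/mol. Among the card's barriers this one lies over the upper end of the span that holds eight of ten. The estimate stands 5.1 kcal/mol too low, which is larger than the 1.6 kcal/mol that the card errs by on the mean. At the saddle point, for O1-C5 the card's middle eight tenths run from 1.97 Å to 2.07 Å, the card's estimate is 2.01 Å, the calculated length 2.02 Å; for N8-C2 the card's middle eight tenths run from 2.02 Å to 2.07 Å, the card's estimate is 2.05 Å, the calculated length 2.06 Å.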